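The reactant `C1CCC(/[CH:2]=[CH:7]/[CH2:3][O:1][C:9]#[N:8])C1` carries a cyclopentyl ring on the alkene carbon C2. C2 is doubly bonded to C7, and C7 is joined to the methylene carbon C3. C3 bears the oxygen O1 of a cyanate group, in which O1 is singly bonded to C9 and C9 is triply bonded to the terminal nitrogen N8. In the product `C1CCC([C@@H:2]([N:8]=[C:9]=[O:1])[CH:7]=[CH2:3])C1` the cyclopentyl ring still sits on C2, but C2 now bears the nitrogen of an isocyanate group, and a vinyl group made of C7 and C3 stands next to it.

Which bonds must change to get from one drawing to the other? N8-C2 forms. O1-C3 breaks. C7-C2 drops to a single bond, while C3-C7 rises to a double bond. Inside the three-atom unit, C9-O1 rises to a double bond. The triple bond of C9 to the nitrogen becomes a double bond. At the transition state the reacting atoms form a ring of six atoms.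

What would one expect from the structures alone? The forecaster reasoned that six atoms closing into a ring should pass through a single event with no intermediate. It reasoned that the isocyanate should be much the more stable arrangement, so the barrier should stay well below that of an all-carbon shift of the same kind. The forecaster thought that the secondary carbon C2 would add a little to that barrier. A strongly downhill step should have an early transition state, the forecaster argued. The forecaster judged the bond of O1 to C3 to be weak and polarized, so it expected this bond to stretch before N8 could come close to C2.

Two conventions come ahead of the numbers. For the energies, barriers are counted from the minimum at the reactant end of the path; unless something else is named they are given in electronic energy, in the gas phase, at B3LYP-D3(BJ)/def2-SVP. For the bonds, the bond orders are of Wiberg's kind, in the IAO basis.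

Where do the nitrogen and the oxygen stand at the start of the stretch? In the calculation, 1% into the stretch of the path in which the bonds change, the electronic energy at B3LYP-D3(BJ)/def2-SVP in the gas phase stands at 5.9 kcal/mol above the minimum at the reactant end of the path; N8-C2 is 2.78 Å long (bond order 0.02), O1-C3 is 1.56 Å long (0.76).

How high is the top of the path? The climb comes out as a barrier of 12.6 kcal/mol in electronic energy above the minimum at the reactant end of the path at B3LYP-D3(BJ)/def2-SVP in the gas phase. A single-point energy on the same geometries yields a barrier of 17.2 kcal/mol in electronic energy above the minimum at the reactant end of the path at ωB97M-V/def2-TZVP//B3LYP-D3(BJ)/def2-SVP in the gas phase. On the height, the blind forecast of 21.0 kcal/mol for the barrier in electronic energy above the minimum at the reactant end of the path at B3LYP-D3(BJ)/def2-SVP in the gas phase came out 8.4 kcal/mol too high.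

Where along the path does that top lie? The transition state comes at 32% of the stretch of the path in which the bonds change. The blind forecast that the transition state would be early holds: judged by how far the bond changes have come, the transition state is early.

Do the two bonds change side by side? As computed, O1-C3 is half changed at 25% of the stretch of the path in which the bonds change, and N8-C2 is half changed at 65% of that stretch. Now the sequence: the blind forecast that O1-C3 would change before N8-C2 along the path holds: along the path N8-C2 lags behind O1-C3.

Is there a stop on the way between the two ends? The forecast that the path would run in one stage holds: the path runs in one stage.

What remains is the look of the two bonds near the product end, where the nitrogen sits on the carbon that bears the cyclopentyl ring. There, 97% into the stretch of the path in which the bonds change, the electronic energy at B3LYP-D3(BJ)/def2-SVP in the gas phase stands at 16.0 kcal/mol below the minimum at the reactant end of the path; N8-C2 is 1.55 Å long (bond order 0.86), O1-C3 is 2.76 Å long (0.01).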